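Let us start with what stands on the board. The reactant is `C/[C:2](=C/N)[CH:5](O)[C-:1]=[NH2+:9]`. C5 carries a hydroxyl group and one hydrogen, and it sits between two carbons: C2 on one side, C1 on the other. C2 is an alkene carbon that bears a methyl group, and its double-bond partner carries an amino group. C1 is drawn with a formal negative charge and a double bond to N9, which is drawn with a formal positive charge and two hydrogens.

Now the product, `C[C:2](=C/N)/[C:1]([NH2:9])=[CH:5]/O`. C2 is no longer attached to C5; it is attached to C1. So the alkenyl group moves from one carbon to its neighbour: C2-C5 breaks and C1-C2 forms. In the drawing, C1-N9 drops to a single bond, which leaves a plain amino group, and C1-C5 rises to a double bond, so the hydroxyl group ends up on an alkene carbon. The formal charges are gone.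

At the saddle point C1, C2 and C5 form a three-membered ring, while N9 stays outside it, attached to C1.

We have a single set of stationary points, the saddle point and the minima on both sides of it, and the other levels are single points on those structures. Here we fix our convention: unless something else is named, an energy here is an electronic energy at B3LYP-D3(BJ)/def2-SVP in the gas phase, and a barrier is counted from the minimum at the reactant end of the path.

How high is the climb for this shift at each of our three levels? How far does the number differ when we change the level? For the climb itself, with the saddle point and the minima on both sides kept as optimised at B3LYP-D3(BJ)/def2-SVP, the barrier in electronic energy above the minimum at the reactant end of the path in the gas phase comes to 22.4 kcal/mol at B3LYP-D3(BJ)/def2-SVP, 22.9 kcal/mol at B3LYP/def2-SVP and 22.6 kcal/mol at M06-2X/def2-TZVP.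

What does the step give back? At the geometry's own level we get a reaction energy of -35.4 kcal/mol in electronic energy between the minima at the two ends of the path at B3LYP-D3(BJ)/def2-SVP in the gas phase. For the second level the calculation gives a reaction energy of -35.1 kcal/mol in electronic energy between the minima at the two ends of the path at B3LYP/def2-SVP//B3LYP-D3(BJ)/def2-SVP in the gas phase. The third level yields a reaction energy of -33.2 kcal/mol in electronic energy between the minima at the two ends of the path at M06-2X/def2-TZVP//B3LYP-D3(BJ)/def2-SVP in the gas phase.

Now the shifts of the barrier, in the same order of levels. To begin, in electronic energy in the gas phase, the change from B3LYP-D3(BJ)/def2-SVP to B3LYP/def2-SVP//B3LYP-D3(BJ)/def2-SVP moves the barrier, counted from the minimum at the reactant end of the path, by 0.4 kcal/mol, which counts as about the same. Then, in electronic energy in the gas phase, the change from B3LYP-D3(BJ)/def2-SVP to M06-2X/def2-TZVP//B3LYP-D3(BJ)/def2-SVP moves the barrier, counted from the minimum at the reactant end of the path, by 0.1 kcal/mol, which counts as about the same.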